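What do the two molecules on the left become, atom by atom, and what sits at each reacting atom?

The step as drawn is `Cl[C:6]#[N+:2][O-:9].CCS(=O)(=O)[C:1]#[N:4]>>CCS(=O)(=O)[c:1]1[o:9][n:2][c:6](Cl)[n:4]1`. As drawn, from left to right, this step is a 1,3-dipolar cycloaddition of a nitrile oxide to a nitrile.

Start with the groups on the reacting atoms. In the nitrile oxide, C6 carries a chlorine atom and a triple bond to N2; N2 bears a formal plus charge and is joined to O9, which bears a formal minus charge. In the nitrile, C1 carries an ethylsulfonyl group through its sulfur atom and has a triple bond to N4. That group is a sulfur atom bearing two doubly bonded oxygens and an ethyl group.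

The right side is one neutral molecule built on a five-membered ring, which runs O9, N2, C6, N4, C1 and back to O9. Two bonds are new: C6-N4 joins the chlorine-bearing carbon of the nitrile oxide to the nitrogen of the nitrile, and O9-C1 joins the oxygen of the nitrile oxide to the sulfonyl-bearing carbon of the nitrile. No bond is gone as drawn. C6-N2 and N4-C1, triple on the left, are each drawn as a double bond of the ring, and the formal charges on N2 and O9 are absent on the right.

Electronic energies in the gas phase are used throughout; each reaction energy is taken between the separate, relaxed molecules of the two sides; one set of geometries, optimised at B3LYP-D3(BJ)/def2-SVP, serves both levels. For this step the calculation gives a reaction energy of -65.7 kcal/mol at B3LYP-D3(BJ)/def2-SVP and of -60.3 kcal/mol at B3LYP-D3(BJ)/def2-TZVP, a shift of +5.4 kcal/mol. Within the class, over 66 counted steps, shifts run from +4.7 kcal/mol to +6.2 kcal/mol in eight cases of ten, with a median of +5.7 kcal/mol; this step, one of those counted, lies inside that span. As to a further step of the class, the class's rule gives that step's reaction energy at B3LYP-D3(BJ)/def2-TZVP as the one at B3LYP-D3(BJ)/def2-SVP plus 5.7 kcal/mol, with a margin of 1.0 kcal/mol, that span's farthest reach from its median; what the margin covers is the shift's spread among the counted steps, not the error of either level. Applied to this step, the rule turns -65.7 kcal/mol into -60.0 kcal/mol (plus 5.7 kcal/mol), where B3LYP-D3(BJ)/def2-TZVP gives -60.3 kcal/mol; the two values lie 0.3 kcal/mol apart, inside the margin.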